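`CO[C:3]1=[CH:5][C@@:1]2(C(F)(F)F)[C:9](=O)[O:4][C@@H:2]1[CH:7]=[CH:11]2`

What does the group on C1 change when carbon dioxide leaves?

The trifluoromethyl member reacts as drawn in `CO[C:3]1=[CH:5][C@@:1]2(C(F)(F)F)[C:9](=O)[O:4][C@@H:2]1[CH:7]=[CH:11]2>>O=[C:9]=[O:4].CO[c:3]1[cH:2][cH:7][cH:11][c:1](C(F)(F)F)[cH:5]1`. The methoxy member, `CO[C:3]1=[CH:5][C@:1]2(OC)[CH:11]=[CH:7][C@H:2]1[O:4][C:9]2=O`, carries a methoxy group on C1 in place of the trifluoromethyl group and differs in nothing else. In both members C3 bears a methoxy group. C9 and O4 form the bridge that departs as carbon dioxide, and two bonds break: C1-C9 and C2-O4. The varied group thus stands on an atom that loses a bond, while C2, at the other end of the bridge, carries a hydrogen. What stays behind in the trifluoromethyl case is `CO[c:3]1[cH:2][cH:7][cH:11][c:1](C(F)(F)F)[cH:5]1`, with C1, C5, C3, C2, C7 and C11 as its six ring atoms.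

Does the swap touch the barrier at all? For the energies, barriers are counted from the reactant at its lowest located minimum; unless something else is named they are given in electronic energy, in the gas phase, at ωB97M-V/def2-TZVP//B3LYP-D3(BJ)/def2-SVP. From the trifluoromethyl member to the methoxy member the barrier in electronic energy above the reactant at its lowest located minimum at ωB97M-V/def2-TZVP//B3LYP-D3(BJ)/def2-SVP in the gas phase goes down by 2.1 kcal/mol, from 21.9 kcal/mol to 19.8 kcal/mol.

And the bond that starts from the varied carbon? How long is C1-C9 at each transition state? The trifluoromethyl member has 1.79 Å for C1-C9 and 1.92 Å for C2-O4 at the transition state of the trifluoromethyl member, and the methoxy member has 1.79 Å for C1-C9 and 1.87 Å for C2-O4 at the transition state of the methoxy member. By bond order is meant the Wiberg bond order in the IAO basis, at B3LYP-D3(BJ)/def2-SVP. The two members are about the same in the C1-C9 distance and the mean share of their change in bond order that the two breaking bonds have made, all at the transition state.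

What, then, of C2-O4, at the end of the bridge away from the group? C2-O4 at the transition state of the trifluoromethyl member, 1.92 Å, is longer than that bond at the transition state of the methoxy member, 1.87 Å.

Which of the two bonds has come further in the trifluoromethyl member? At the transition state of the trifluoromethyl member, C2-O4 is further along than C1-C9.

How evenly do the two bonds change in each member? The trifluoromethyl member shows a synchronicity of 0.77 at the transition state of the trifluoromethyl member, and the methoxy member shows a synchronicity of 0.82 at the transition state of the methoxy member.

Where does the step end, once carbon dioxide and the ring have separated? The reaction energy in electronic energy between the separate, relaxed molecules of the two sides at ωB97M-V/def2-TZVP//B3LYP-D3(BJ)/def2-SVP in the gas phase for the methoxy member, -47.8 kcal/mol, is lower than that for the trifluoromethyl member, -44.6 kcal/mol.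

How far does the barrier hang on the level? The barrier in electronic energy above the reactant at its lowest located minimum at B3LYP-D3(BJ)/def2-SVP in the gas phase for the methoxy member, 14.5 kcal/mol, is lower than that for the trifluoromethyl member, 16.6 kcal/mol.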